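Which groups sit on or next to the reacting atoms in `[CH:5]#[N+:4][S-:2].C=CCOC(=O)[CH:9]=[CH2:7]>>C=CCOC(=O)[C@@H:9]1[S:2][N:4]=[CH:5][CH2:7]1`?

As drawn, from left to right, this step is a 1,3-dipolar cycloaddition of a nitrile sulfide to an alkene.

On the left, the reacting ends of the nitrile sulfide `[CH:5]#[N+:4][S-:2]` are C5 and S2. C5 carries one hydrogen and is triple-bonded to N4. N4 bears the positive formal charge and S2 the negative one.

The alkene `C=CCOC(=O)[CH:9]=[CH2:7]` is an allyl ester of acrylic acid. Its double bond C7-C9 has a methylene end at C7, with two hydrogens. C9 carries one hydrogen and the ester group, whose carbonyl carbon is bonded directly to C9. The ester group therefore stands on one reacting atom and next to the other.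

Which end of each molecule meets which? Two bonds form. C5-C7 forms between the hydrogen-bearing carbon of the nitrile sulfide and the methylene end of the alkene. S2-C9 forms between sulfur and the ester-bearing carbon.

What becomes of the multiple bonds? C7-C9 drops to a single bond. C5-N4, drawn triple on the left, is drawn double on the right.

What stands on the product side? The single molecule `C=CCOC(=O)[C@@H:9]1[S:2][N:4]=[CH:5][CH2:7]1` has a five-membered ring made of S2, N4, C5, C7 and C9. It bears no formal charges, and C9 is a stereocentre as drawn.

For both reaction energies the reactant side's energy is taken off the product side's: a difference between the separate, relaxed molecules of the two sides; throughout this class two molecules become one; a single level serves throughout, B3LYP-D3(BJ)/def2-SVP in the gas phase, for geometries and harmonic frequencies too. In electronic energy the reaction energy is -47.4 kcal/mol, with zero-point energy -42.7 kcal/mol: this step's correction comes to +4.7 kcal/mol. Zero-point energy is what vibrations hold even at absolute zero; one molecule made from two has more vibrations than the two had together. Over all 22,029 computed steps in which two molecules become one, whatever their class, none larger than 28 non-hydrogen atoms, the correction has a median of +4.5 kcal/mol, and four in five lie between +3.4 kcal/mol and +5.6 kcal/mol; without a class to go by, the estimate is the electronic reaction energy plus 4.5 kcal/mol, give or take 1.1 kcal/mol. That margin comes from the classes counted, most of them cycloadditions, and holds less often outside them. Narrowed to this class (792 counted steps) the median correction is +3.8 kcal/mol and four in five fall between +3.3 kcal/mol and +4.6 kcal/mol; this step lies over that range. To estimate the reaction energy with zero-point energy of a further step of this class, add 3.8 kcal/mol to its electronic reaction energy and allow 0.8 kcal/mol, as far as that range reaches from the median; the margins told here describe the correction's spread, not the reaction energy's accuracy. This step by the coarser rule: -42.9 kcal/mol, against -42.7 kcal/mol from the calculation, a gap of 0.2 kcal/mol, inside that rule's margin of 1.1 kcal/mol. With the class known, -47.4 kcal/mol plus 3.8 kcal/mol comes to -43.6 kcal/mol, which leaves 0.9 kcal/mol to the computed -42.7 kcal/mol, outside the class's margin of 0.8 kcal/mol; here the coarser rule comes nearer.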